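Notes to self on the ring closure of `C/[CH:4]=[C:1](\C)[CH:2]=[O:3]` to `CC1=CO[C@H]1C`, written so I can rebuild the path from the drawing alone.

The ring in which everything happens has four atoms: C4, C1, C2 and O3. In the reactant, with labels `C/[CH:4]=[C:1](\C)[CH:2]=[O:3]`, they make an open chain. C4 is the alkene carbon that bears a methyl group and a hydrogen. C1 is the other alkene carbon, with its own methyl group. C2 is the aldehyde carbon, and O3 is its oxygen. The two ends of the chain, C4 and O3, have no bond between them in the drawing. In the product, with labels `C[C@@H:4]1[O:3][CH:2]=[C:1]1C`, they do, so the chain has become a four-membered ring with one oxygen in it.

Bookkeeping from the drawn structures, bond by bond. C4-O3 forms. C1-C4 drops to a single bond. C1-C2 rises to a double bond. C2-O3 drops to a single bond. That makes four bonds that change, one for each edge of the ring, and the transition state has these same four atoms as its ring. C4 ends up with four different neighbours, so it is a stereocentre in the product.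

Questions to carry along the path. Do the four changes come in one go or in separate phases? Where in the stretch of bond changes does the transition state lie? How long is the contact between the two chain ends at the top, and how much of a bond is it there? How high is the top? And what does the closing bond look like at the product end of the stretch?

Two conventions, each stated once. For anything about how much of a bond there is, the bond orders are of Wiberg's kind, in the IAO basis. For the energies, what follows is electronic energy at B3LYP-D3(BJ)/def2-SVP in the gas phase wherever nothing else is named, with each barrier counted from the minimum at the reactant end of the path.

On the matter of phases, along the path the bonds change in one stage. That lets me use C4-O3 as the single marker for progress, the one bond that is absent in one drawing and present in the other.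

Now the top of the path. As for its place, the transition state comes at 51% of the stretch of the path in which the bonds change, and judged by how far the bond changes have come, the transition state is central. The thing to look at here is the gap between the chain ends C4 and O3. The calculation gives a point right beside the top: 49% into the stretch of the path in which the bonds change, the electronic energy at B3LYP-D3(BJ)/def2-SVP in the gas phase stands at 50.9 kcal/mol above the minimum at the reactant end of the path; C4-O3 is 2.00 Å long (bond order 0.50). For the marker bond on its own, C4-O3 reaches half of its change at 49% of the stretch of the path in which the bonds change.

The height is the number I want to be able to estimate from the drawing. The calculation gives a 50.9 kcal/mol barrier in electronic energy above the minimum at the reactant end of the path at B3LYP-D3(BJ)/def2-SVP in the gas phase. With the second functional on the same geometries it gives a 50.1 kcal/mol barrier in electronic energy above the minimum at the reactant end of the path at ωB97M-V/def2-TZVP//B3LYP-D3(BJ)/def2-SVP in the gas phase.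

Next, the far side of the top, at the product end of the stretch. What to check there is the length and bond order of the ring's new edge, and where the energy stands. The calculation gives the following for that end: 99% into the stretch of the path in which the bonds change, the electronic energy at B3LYP-D3(BJ)/def2-SVP in the gas phase stands at 36.8 kcal/mol above the minimum at the reactant end of the path; C4-O3 is 1.61 Å long (bond order 0.85).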